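Start with what is drawn. The hydrogen donor is propene, `C[CH:7]=[CH2:5]`: C7 carries a methyl group and the hydrogen H7, and its neighbour C5 is the end carbon of the double bond, from which H5 is taken. The other partner is a diimine, `[H]/N=C(C)/[C:6](C)=[N:2]/[H]`, in which C6 bears a methyl group, is doubly bonded to N2, and sits next to a second carbon-nitrogen double bond that keeps its place throughout. The whole reaction is `C[CH:7]=[CH2:5].[H]/N=C(C)/[C:6](C)=[N:2]/[H]>>C[C:7]#[CH:5].[H]/N=C(\C)[CH:6](C)[NH2:2]`. Two bonds break, C7-H7 and C5-H5. Two bonds form, C6-H7 and N2-H5. What is left of propene is propyne, `C#CC`, and the diimine ends as an amino imine, `[H]/N=C(\C)C(C)N`. The reacting atoms form a ring of six atoms at the transition state.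

What would one expect from these structures alone? The forecaster reasoned that making a triple bond from a double bond costs more than saturating one carbon-nitrogen double bond gives back. It reasoned that such a costly step should have a late transition state. The forecaster argued that stretching two bonds to hydrogen at once would add a further margin to the barrier, and its figure for the barrier was guessed from that. On the sequence, the forecaster thought of N2 with its lone pair as the basic end of the acceptor, and it thought of H5 on the unsubstituted carbon as the more acidic hydrogen. It therefore expected the move of H5 to N2 to run ahead of the move of H7 to C6. The forecaster pictured one saddle point but a path that would run in two stages.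

Now along the computed path. Two conventions are needed here: unless something else is named, an energy here is an electronic energy at B3LYP-D3(BJ)/def2-SVP in the gas phase, and a barrier is counted from the complex of the two partners; and by bond order is meant the Wiberg bond order in the IAO basis, by charge the IAO charge.

The place to look on the way up is the pair of gaps that the two hydrogens have to cross, next to the two bonds that still tie them to propene. In the calculation, 26% into the stretch of the path in which the bonds change, the electronic energy at B3LYP-D3(BJ)/def2-SVP in the gas phase stands at 32.5 kcal/mol above the complex of the two partners; C6-H7 is 1.67 Å long (bond order 0.10), N2-H5 is 1.63 Å long (0.13), C7-H7 is 1.10 Å long (0.82), C5-H5 is 1.11 Å long (0.81).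

Where does the top of the climb lie? According to the calculation, the transition state comes at 51% of the stretch of the path in which the bonds change. On the position of the saddle point, the blind forecast that the transition state would be late holds: judged by how far the bond changes have come, the transition state is late.

How high is it? The path's own level gives a barrier in electronic energy above the complex of the two partners at B3LYP-D3(BJ)/def2-SVP in the gas phase that comes to 56.6 kcal/mol. A single-point energy on the same geometry yields a barrier in electronic energy above the complex of the two partners at ωB97M-V/def2-TZVP//B3LYP-D3(BJ)/def2-SVP in the gas phase that comes to 62.7 kcal/mol. As for the height, the blind forecast of 60.0 kcal/mol for the barrier in electronic energy above the complex of the two partners at B3LYP-D3(BJ)/def2-SVP in the gas phase lies 3.4 kcal/mol over the calculated value.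

Do the two hydrogens travel as a pair at the saddle point? There, N2-H5 is further along than C6-H7 at the transition state, and C5-H5 is further along than C7-H7 at the transition state. Turning to the sequence over the whole path: the blind forecast that N2-H5 would change before C6-H7 along the path has the numbers leaning in its favour: they put N2-H5 ahead, though not by enough on every measure for a firm call. The forecast that the path would run in two stages does not hold: the path has a single stage.

Beyond the top, the same four distances are worth a second reading, now with an eye on what the two hydrogens are attached to. On the product side, 76% into the stretch of the path in which the bonds change, the electronic energy at B3LYP-D3(BJ)/def2-SVP in the gas phase stands at 47.6 kcal/mol above the complex of the two partners; C6-H7 is 1.13 Å long (bond order 0.77), N2-H5 is 1.02 Å long (0.85), C7-H7 is 1.66 Å long (0.13), C5-H5 is 1.87 Å long (0.07).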